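`CC(C)(C)[N:8]=[N+:9]=[N-:4].C1[CH:2]=[CH:1]1>>CC(C)(C)[N:8]1[N:9]=[N:4][C@@H:1]2C[C@H:2]12`

`CC(C)[N:8]=[N+:9]=[N-:4].C1[CH:2]=[CH:1]1>>CC(C)[N:8]1[N:9]=[N:4][C@@H:1]2C[C@H:2]12`

One class holds both reactions shown: taken from left to right as drawn, either one is a 1,3-dipolar cycloaddition of an azide to an alkene.

The single change between the two structures is the group on N8: a tert-butyl group in the tert-butyl member, an isopropyl group in the isopropyl member. The left-hand side of each reaction holds two separate molecules. One is the azide, an open chain of three nitrogen atoms in which N8 is double-bonded to N9 and N9 to N4, with a formal positive charge on N9 and a formal negative charge on N4. The other is cyclopropene, a three-membered ring in which C1 and C2 are joined by a double bond. The right-hand side of each reaction holds one molecule, in which a five-membered ring of N8, N9, N4, C1 and C2 is fused to the three-membered ring at C1 and C2. This side has two bonds that the left-hand side lacks, N8-C2 and N4-C1. N8-N9 drops to a single bond, C1-C2 drops to a single bond, and both formal charges are gone. The changed group stands directly on N8, an atom whose bonds change: on the left-hand side at the end of the azide chain, on the right-hand side on a ring atom bonded to N9 and C2.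

Structures are not part of the comparison: reactants and products are those optimised at B3LYP-D3(BJ)/def2-SVP for both levels; which member has the lower, that is the more negative, reaction energy is said only for differences above 1.0 kcal/mol; gas phase and electronic energy are common to the four reaction energies; right-hand side less left-hand side, taken between the separate, relaxed molecules of the two sides: that is either member's reaction energy.

Taken at B3LYP-D3(BJ)/def2-SVP, the reaction energy is -52.2 kcal/mol in the tert-butyl member's case and -53.5 kcal/mol in the isopropyl member's, so that the isopropyl member lies 1.3 kcal/mol lower.

At B3LYP-D3(BJ)/def2-TZVP the tert-butyl member shows a reaction energy of -45.6 kcal/mol, the isopropyl member one of -47.0 kcal/mol: the isopropyl member is lower in reaction energy by 1.4 kcal/mol.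

The difference, the isopropyl member's reaction energy less the tert-butyl member's, is itself a reaction energy: that of a formal exchange, the isopropyl member's reaction run forwards and the tert-butyl member's run backwards.

The tert-butyl member's reaction energy shifts by +6.6 kcal/mol between B3LYP-D3(BJ)/def2-SVP and B3LYP-D3(BJ)/def2-TZVP; the isopropyl member's shifts by +6.5 kcal/mol; that takes the difference from -1.3 kcal/mol to -1.4 kcal/mol: a change of 0.1 kcal/mol.

For 490 pairs from 505 reactions of the class, a pair's difference changes by a median of 0.4 kcal/mol, against 6.8 kcal/mol for a reaction energy alone, both as sizes; in eight pairs out of ten the change is 0.9 kcal/mol or less; a lower member is named at B3LYP-D3(BJ)/def2-SVP in 350 pairs; at B3LYP-D3(BJ)/def2-TZVP that member stays lower in 299, gives way in 1, and the call is too close in 50; this pair was itself counted.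

Looking ahead to the next pair of this class, take the difference as it stands at B3LYP-D3(BJ)/def2-SVP and use that value at B3LYP-D3(BJ)/def2-TZVP: eight pairs out of ten stay within 0.9 kcal/mol; in 299 of the 350 ranked pairs the lower member stays the same; for a single reaction energy the median shift is 6.8 kcal/mol, two times the difference's 0.4 kcal/mol or more; what is measured is the change of level, not the error of either level.

In this pair the difference changes by 0.1 kcal/mol, within the rule's 0.9 kcal/mol; the isopropyl member stays the lower member, at B3LYP-D3(BJ)/def2-SVP and at B3LYP-D3(BJ)/def2-TZVP.

How often such an estimate holds was counted on some computed cases of the class; for further cases it may hold less often.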